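Question: for the step `COC[C:7](=[O:1])[N:8](C)[SiH3:5]>>COC/[C:7]([O:1][SiH3:5])=[N:8]\C`, how high is the barrier, how long are the two bonds to silicon at the transition state, and where does that transition state stand between the two ends?

The forecaster could see the two structures, the bonds that change, the level, the medium and what was asked; it could see no number of the calculation. As drawn, from left to right, this step is a 1,3-shift of a silyl group from nitrogen to oxygen. On the left, Si5 is bonded to N8, and C7 carries a double bond to O1 and a single bond to N8. On the right, Si5 is bonded to O1, and C7 carries a single bond to O1 and a double bond to N8. Reading across, Si5-O1 forms and Si5-N8 breaks, while C7-O1 drops to a single bond and N8-C7 rises to a double bond. The methoxymethyl group on C7 and the methyl group on N8 keep their bonds.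

From the structures one would picture a transition state with silicon bridged between nitrogen and oxygen. The forecaster reasoned that silicon would tolerate a hypervalent, associative arrangement there. It reasoned that the carbonyl oxygen would be a ready acceptor and that the nitrogen would be a reasonable leaving site. It also expected a price for bending silicon out of its normal geometry. The forecaster judged that neither the methoxymethyl group nor the methyl group should change this picture much. The forecaster inferred a single figure for the barrier from these opposing pulls. For the geometry, the forecaster expected both partial bonds to be stretched past their normal single-bond lengths. It assumed that the product would be close in energy to the reactant and expected a central transition state on those grounds. The forecaster assumed a shorter equilibrium distance from silicon to oxygen than from silicon to nitrogen and expected the partial bond to oxygen to be the shorter of the two at the saddle point.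

Now to the calculation, starting from the path itself. The path runs in one stage, and the saddle point carries a single imaginary frequency of 283i cm-1.

The next question is the height of the climb. What follows is free energy (harmonic, 1 M) at ωB97M-V/def2-TZVP on geometries from B3LYP-D3(BJ)/def2-SVP in the gas phase wherever nothing else is named, with each barrier counted from the reactant at its lowest located minimum. The climb from `COCC(=O)N(C)[SiH3]` comes out as a 13.2 kcal/mol barrier in free energy (harmonic, 1 M) above the reactant at its lowest located minimum at ωB97M-V/def2-TZVP//B3LYP-D3(BJ)/def2-SVP in the gas phase. The blind forecast of 24.0 kcal/mol for the barrier in free energy (harmonic, 1 M) above the reactant at its lowest located minimum at ωB97M-V/def2-TZVP//B3LYP-D3(BJ)/def2-SVP in the gas phase was 10.8 kcal/mol too high.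

The two bonds to silicon come next. On the nitrogen side the calculation has Si5-N8 measuring 1.79 Å at the reactant end of the path, and the saddle point has Si5-N8 measuring 2.02 Å at the transition state. The forecast of 2.05 Å for Si5-N8 was 0.03 Å too long, which counts as a hit. On the oxygen side the path ends with Si5-O1 measuring 1.72 Å at the product end of the path, and its saddle point has Si5-O1 measuring 1.93 Å at the transition state. The forecast of 1.95 Å for Si5-O1 was 0.02 Å too long, which counts as a hit.

The remaining question is where the saddle point stands between the two ends. By bond order is meant the Wiberg bond order in the IAO basis, by charge the IAO charge, at B3LYP-D3(BJ)/def2-SVP. The computed structure carries a bond order of 0.45 for Si5-O1 at the transition state and a bond order of 0.47 for Si5-N8. The two bonds from C7 to its neighbours carry a bond order of 1.56 for N8-C7 and a bond order of 1.28 for C7-O1. On silicon the charges are Si5 with a charge of 0.75 e at the reactant end of the path and Si5 with a charge of 0.78 e at the transition state. The nitrogen has N8 with a charge of -0.43 e at the reactant end of the path and N8 with a charge of -0.34 e at the transition state. The oxygen has O1 with a charge of -0.48 e at the reactant end of the path and O1 with a charge of -0.53 e at the transition state. Si5-O1 stands at 59% of its change in bond order, and Si5-N8 stands at 47% of its change in bond order. Si5-O1 makes up 55% of the stretching of the two forming and breaking bonds in the imaginary mode, and Si5-N8 makes up 45% of the stretching of the two forming and breaking bonds in the imaginary mode. On average the two forming and breaking bonds stand at 53% of their change in bond order at the transition state. The blind forecast that the transition state would be central holds: the saddle point is central.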